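Look at the groups on the reacting atoms in `C[Si](C)(C)[C:6]#[CH:7].C[S:3][OH:5]>>C[Si](C)(C)[C:6](=[CH2:7])[S@:3](C)=[O:5]`: a trimethylsilyl group sits on C6, a hydrogen on C7, a methyl group on S3, and H5 on O5.

As drawn, from left to right, this step is a syn addition of a sulfenic acid to an alkyne over five centres, giving the vinyl sulfoxide.

What are the two molecules you start from? The alkyne `[CH:7]#[C:6][Si](C)(C)C` is terminal, with C7 as its unsubstituted end, and the sulfenic acid `C[S:3][OH:5]` has a single bond between S3 and O5. Which bonds change? O5-H5 breaks, H5 passes to C7, and C7-H5 forms. C6-S3 forms in the same step, and C7-C6 drops to a double bond. Where does S3 end up? In `[CH2:7]=[C:6]([S@:3](C)=[O:5])[Si](C)(C)C` it is bonded to C6, to its methyl group and to O5, now by a drawn double bond, and it is drawn as a stereocentre. C6 bears both silicon and sulfur, and C7 is a methylene end.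

The level is B3LYP-D3(BJ)/def2-SVP throughout, and the kind of energy is electronic; every barrier is taken from the separated molecules; no structure was relaxed in a solvent model: each such model acts on the gas-phase geometries as they are.

This step has a barrier of 6.7 kcal/mol in the gas phase and one of 8.5 kcal/mol in a conductor-like polarizable continuum model of toluene, a shift of +1.8 kcal/mol with the change of medium.

With 338 steps of this class counted, the median shift of the barrier is +1.8 kcal/mol; eight of ten lie between +1.4 kcal/mol and +2.1 kcal/mol; this step, itself counted, lies within that span.

Turning to a further step of this class, to get the barrier in the conductor-like model of toluene, add 1.8 kcal/mol to the one in the gas phase; the margin that goes with the estimate is 0.4 kcal/mol (so far does the span reach from its median); the margin tells how well the one medium's barrier can stand in for the other's, nothing on the continuum model's accuracy.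

Put to this step, the rule gives 6.7 kcal/mol plus 1.8 kcal/mol, or 8.5 kcal/mol: to the tenth the barrier computed in the conductor-like model of toluene; had nothing been added, 1.8 kcal/mol would lie between the two. With the geometries unchanged, a better level, ωB97M-V/def2-TZVP, gives this step a gas-phase barrier of 14.6 kcal/mol.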